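On seeing `C[O:2][CH:7](C)[CH:3](C)[C:9]#N`, the forecaster thought of a four-centre elimination without any help from acid or base. The drawn structures give the frame. In the reactant the methoxy oxygen O2 is bonded to C7, the cyano carbon C9 is bonded to C3, and C7 and C3 are neighbours that each bear a methyl group. On the product side stand two molecules, `C/[CH:3]=[CH:7]\C` and `C[O:2][C:9]#N`. Between the two pictures O2-C9 forms, C3-C9 breaks and C7-O2 breaks, while C7-C3 rises to a double bond. The four reacting atoms O2, C7, C3 and C9 make up a ring of four atoms at the saddle point.

The forecaster reasoned that a ring of this size would be poorly suited to a smooth redistribution of electrons. It reasoned that O2 would have to reach over to a cyano carbon of limited electrophilic character, and that this carbon would have to give up its linear arrangement. The methyl groups on C3 and C7 were expected to help somewhat by stabilising the developing double bond and some positive character on C7. The cyano group was expected to take up some negative character where the carbon-carbon bond breaks. The forecaster judged that these aids would not change the kind of process, so it expected a high barrier. On the position of the saddle point, the forecaster argued that bond making and bond breaking should be roughly balanced and that the products should not be strongly stabilised against the reactant, so it guessed a central transition state. For the geometry, the forecaster pictured a long breaking C7-O2 contact, and it expected the forming O2-C9 contact to be somewhat shorter than that.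

The geometry of the calculation comes next. The saddle point shows O2-C9 at 1.51 Å and C3-C9 at 1.62 Å and C7-O2 at 1.98 Å at the transition state. For the electronic description a convention is needed: the charges are IAO charges and the bond orders are of Wiberg's kind, in the IAO basis, at B3LYP-D3(BJ)/def2-SVP on the data set's geometries. By that measure the ring holds O2-C9 with a bond order of 0.73 at the transition state and C3-C9 with a bond order of 0.76, and beside them C7-O2 with a bond order of 0.39. The bond between the two carbons of the coming alkene appears as C7-C3 with a bond order of 1.14. On how far each has come: O2-C9 has made 62% of its change in bond order, and C7-O2 has made 59% of its change in bond order. For the carbon-carbon bond to the cyano group, C3-C9 has made 26% of its change in bond order. Over the set, the three forming and breaking bonds have made 49% of their change in bond order on average, and the calculation gives a synchronicity of 0.77 at the transition state. The charges in the ring are a charge of -0.34 e on O2 at the transition state and a charge of 0.21 e on C9, with a charge of 0.07 e on C7 and a charge of -0.16 e on C3.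

The question of height needs a convention as well: barriers are counted from the reactant as the data set optimised it on its own; unless something else is named they are given in electronic energy, in the gas phase, at B3LYP-D3/TZVP. The saddle point and the energies, at B3LYP-D3/TZVP, come from the RGD1 data set, which assigned the saddle point to this reaction with a trained classifier and reports no path followed from it at a DFT level; ours, on the data set's geometries, are the bond orders and charges, at B3LYP-D3(BJ)/def2-SVP. The calculation gives a barrier of 72.1 kcal/mol in electronic energy at B3LYP-D3/TZVP in the gas phase (above the reactant as the data set optimised it on its own). For the balance of the two sides it gives a reaction energy of 31.1 kcal/mol in electronic energy at B3LYP-D3/TZVP in the gas phase (between the molecules of the two sides, each as the data set optimised it on its own). The back reaction has a 41.0 kcal/mol reverse barrier in electronic energy at B3LYP-D3/TZVP in the gas phase (above the separate products, each as the data set optimised it on its own).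

The verdicts can now be set beside these values. On the barrier: the blind forecast of 56.0 kcal/mol for the barrier in electronic energy at B3LYP-D3/TZVP in the gas phase (above the reactant as the data set optimised it on its own) lies 16.1 kcal/mol under the calculated value. On the position of the saddle point: the blind forecast that the transition state would be central holds: the transition state is central. On the forming bond: the blind forecast of 1.95 Å for O2-C9 at the transition state is 0.44 Å longer than the calculated value. On the breaking carbon-oxygen bond: the forecast of 2.05 Å for C7-O2 is 0.07 Å longer than the calculated value and counts as a hit.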